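Look at what sits on the reacting atoms before you think about anything else. The nitrile ylide `[CH:5]#[N+:4][CH2-:2]` has three heavy atoms in a row. At one end is C2, a methylene carbon with a negative formal charge. In the middle is N4, with a positive formal charge. At the other end is C5, which carries one hydrogen and is triple-bonded to N4. The alkyne `c1ccc(CC[C:1]#[CH:9])cc1` has its triple bond between C1 and C9. What hangs on those two carbons? C9 carries one hydrogen and nothing else, while C1 carries the phenethyl chain, two methylene groups and then a phenyl ring.

So what can these two do? Each end of the ylide has to find one alkyne carbon, and you can pair them in two ways. Path 1 is `[CH:5]#[N+:4][CH2-:2].c1ccc(CC[C:1]#[CH:9])cc1>>c1ccc(CC[C:1]2=[CH:9][CH:5]=[N:4][CH2:2]2)cc1`. Here C5-C9 forms and C2-C1 forms. The carbon with the chain then sits next to C2 in the ring. Path 2 is `[CH:5]#[N+:4][CH2-:2].c1ccc(CC[C:1]#[CH:9])cc1>>c1ccc(CC[C:1]2=[CH:9][CH2:2][N:4]=[CH:5]2)cc1`. Here C5-C1 forms and C2-C9 forms. The carbon with the chain then sits next to C5 in the ring. Count around either drawn product and you reach a five-membered ring holding one nitrogen. The two products differ only in where the chain stands on that ring.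

Which pairing would you bet on, with only the structures in front of you? The forecaster reasoned that the reacting orbital of the bent ylide would have its largest amplitude on C5. It thought that the alkyne would have its larger lobes on C9, because the alkyl chain should push amplitude away from C1. The forecaster reasoned that matching the largest lobes would join C5 to C9 and leave C2 to close onto C1. The forecaster argued that the small methylene end would be the easier partner for the carbon with the chain. In path 2, C5 should have to approach C1 from the side where the chain sits. The forecaster expected that path 1 would have the lower barrier.

The level is ωB97M-V/def2-TZVP//B3LYP-D3(BJ)/def2-SVP in the gas phase and the energies are given in electronic energy, unless something else is named; a barrier is counted from the separated molecules. The blind forecast that path 1 would have the lower barrier does not hold: the barrier in electronic energy above the separated molecules at ωB97M-V/def2-TZVP//B3LYP-D3(BJ)/def2-SVP in the gas phase on path 1, 8.4 kcal/mol, and that on path 2, 8.0 kcal/mol, are about the same.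

How far apart do the two paths stand? The barrier in electronic energy above the separated molecules at ωB97M-V/def2-TZVP//B3LYP-D3(BJ)/def2-SVP in the gas phase of path 2 and that of path 1 lie 0.4 kcal/mol apart, which counts as about the same. Path 2 and path 1 lie too close to name a winner.

Now walk along each path to its saddle point. How far have the two new bonds come there? The bond orders are of Wiberg's kind, in the IAO basis and the charges are IAO charges, at B3LYP-D3(BJ)/def2-SVP. Take path 1: C5-C9 has covered 20% of the way to its product bond order at the transition state of path 1, and C2-C1 has covered 21% of the way to its product bond order. At the transition state of path 1, C2-C1 and C5-C9 are about equally far along. Then take path 2: C5-C1 has covered 20% of the way to its product bond order at the transition state of path 2, and C2-C9 has covered 21% of the way to its product bond order. At the transition state of path 2, C2-C9 and C5-C1 are about equally far along. Where do those saddle points stand along their paths? The transition state is early in both paths.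

Next, the charges. Start with the ends of the ylide: the two paths are about the same in the charge on C5 and the charge on C2, all at the transition state. Then go to the alkyne carbons, where you find C1 with a charge of -0.08 e at the transition state of path 1 and C9 with a charge of -0.23 e. Across on the other path you find C1 with a charge of -0.04 e at the transition state of path 2 and C9 with a charge of -0.27 e.

And the products? The reaction energy in electronic energy between the separate, relaxed molecules of the two sides at ωB97M-V/def2-TZVP//B3LYP-D3(BJ)/def2-SVP in the gas phase on path 1, -95.8 kcal/mol, and that on path 2, -95.5 kcal/mol, are about the same. One more reading of the two barriers remains: the barrier in electronic energy above the separated molecules at B3LYP-D3(BJ)/def2-SVP in the gas phase on path 1, 5.9 kcal/mol, and that on path 2, 5.4 kcal/mol, are about the same.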